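Bonds first, on this step: `[Au+:5]<-1(<-[P:4](C)(C)C)<-[C:1](c2c([NH2:2])ccc(c2)/C(=N/NC(Nc2ccc(Br)cc2)=O)C)#[C:3]1C>>[Au:5](<-[P:4](C)(C)C)[C:1]1c2cc(/C(=N/NC(Nc3ccc(Br)cc3)=O)C)ccc2[NH2+:2][C:3]=1C`. In the drawing C3-N2 forms while Au5-C3 breaks. The neural network potential OrbMol v2 supplied the structures and energies. Reading the drawing, the alkyne C1-C3 hangs on an aryl ring through C1 and ends in a methyl group at C3. What happens here is the attack of an ortho heteroatom on an aryl alkyne bound to gold. At the start Au5 holds trimethylphosphine. Au5 also holds C1 and C3 side-on. The amino nitrogen N2 sits on the ring carbon next to the one bearing C1, and the ring carbon para to that amino group carries a semicarbazone chain ending in a bromophenyl group. After the step, C1, C3, N2 and two ring carbons make a five-membered ring, with Au5 and its phosphine on C1 and two hydrogens still on N2. The system is a singly charged cation, treated without a counterion.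

Open questions from the drawing: How far is N2 from C3 at the saddle point? How far has Au5 moved from C3 by then, and what happens between Au5 and C1? How does the metal swing relative to the alkyne, and what becomes of C1-C3? Does the P4-Au5-C1 unit stay straight? What does the climb cost, and what comes back at the end?

At the saddle point C3-N2 is 2.34 Å, after the step 1.52 Å. Au5-C3 passes from 2.32 Å through 2.72 Å at the saddle point to 3.06 Å. Au5-C1 goes from 2.32 Å through 2.11 Å at the saddle to 2.07 Å. The angle Au5-C1-C3 is 75° before the step, 105° at the transition state and 127° after the step. C1-C3 comes to 1.26 Å in the transition state, against 1.22 Å before the step and 1.33 Å after the step. The angle P4-Au5-C1 moves from 175° in the transition structure to 179° after the step.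

Now the energies. OrbMol v2 approximates ωB97M-V/def2-TZVPD; a small network trained at this level on similar steps corrected its electronic energies. The electronic energies hold no zero-point energy. The zero is the starting minimum, with gas-phase electronic energy, unless said otherwise. The step needs a climb of 17.8 kcal/mol in electronic energy to the saddle point and a barrier that comes to 16.8 kcal/mol in free energy (298 K, one atmosphere, low modes after Grimme). The barrier is that of one initial conformer. Counted from the start, the final form is 4.2 kcal/mol lower in electronic energy. The free energy of the step at 298 K comes to -1.1 kcal/mol. The thermal terms come from the uncorrected potential.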